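`C[N+:6]([B-:1](F)(F)[CH2:8][C:7](c1ccccc1Cl)=[CH2:2])=[CH2:5]`

C2-C5 has to be made and C8-B1 has to be broken in `C[N+:6]([B-:1](F)(F)[CH2:8][C:7](c1ccccc1Cl)=[CH2:2])=[CH2:5]>>C[N:6]([B:1](F)F)[CH2:5][CH2:2][C:7](c1ccccc1Cl)=[CH2:8]`.

As drawn, from left to right, this step is a transfer of the allyl group from boron to the imine carbon within the adduct of an allylborane with an imine, over a ring of six, giving an aminoborane.

What stands at the reacting atoms of the reactant, `[CH2:2]=[C:7]([CH2:8][B-:1](F)(F)[N+:6](=[CH2:5])C)c1ccccc1Cl`? B1 carries a formal negative charge and four bonds: two to fluorine, one to N6 and one to the methylene carbon C8. N6 carries a formal positive charge, a methyl group and a double bond to the imine carbon C5, a methylene carbon. C8 is bonded to C7, and C7 bears an ortho-chlorophenyl group and a double bond to the terminal methylene carbon C2.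

Which bonds of the allyl group and the imine change their drawn order? C7-C8 rises to a double bond. C2-C7 drops to a single bond, and N6-C5 drops to a single bond as well.

How do the reacting atoms lie at the saddle point? B1, N6, C5, C2, C7 and C8 form a ring of six atoms there, a chair.

What does the product, `[CH2:8]=[C:7]([CH2:2][CH2:5][N:6](C)[B:1](F)F)c1ccccc1Cl`, have at these atoms? B1 is uncharged and has three bonds, two to fluorine and one to N6, which is also uncharged. C5 and C2 are methylene carbons in a chain from N6 to C7, and C8 is the terminal methylene carbon of the new double bond.

Gas phase, electronic energies, barriers from the reactant at its lowest located minimum; the geometries come from B3LYP-D3(BJ)/def2-SVP. Between B3LYP-D3(BJ)/def2-SVP and B3LYP-D3(BJ)/def2-TZVP this step's barrier moves by +1.5 kcal/mol: from 6.2 kcal/mol to 7.7 kcal/mol. In its class the 192 steps computed alike have a median move of +1.4 kcal/mol; the middle eight tenths reach from +1.0 kcal/mol to +1.9 kcal/mol: this step lies inside that span. Take what B3LYP-D3(BJ)/def2-SVP gives for the barrier of a next step computed alike, add the class's median, and the result estimates the B3LYP-D3(BJ)/def2-TZVP barrier within an allowance of 0.5 kcal/mol: in eight of ten cases or more a counted step stayed within the allowance. Taken as it is, this step's barrier at B3LYP-D3(BJ)/def2-SVP misses the one at B3LYP-D3(BJ)/def2-TZVP by 1.5 kcal/mol; after the median is added the sum, 7.6 kcal/mol, stands 0.1 kcal/mol away, within the allowance. This step belongs to the 192 steps counted.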